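The forecaster thought at once of an acetyl group walking from carbon to nitrogen. The starting material is `C=C(C(C)=O)/C(N)=N/C` and the product is `C=C=C(N)N(C)C(C)=O`. With the reacting atoms labelled, the change is `C=[C:5]([C:6](C)=O)/[C:7](N)=[N:2]/C>>C=[C:5]=[C:7](N)[N:2](C)[C:6](C)=O`. In the starting material the acetyl carbon C6 is bonded to C5, C5 is bonded to C7, and C7 carries an amino group and a double bond to N2, which bears a methyl group. In the product C6 is attached to N2. So C6-N2 forms and C6-C5 breaks, and the four atoms C5, C6, N2 and C7 have to close up into a ring of four at the saddle point. On paper C7-C5 rises to a double bond and C7-N2 drops to a single bond, which leaves an allene on one side and an amide on the other.

The forecaster reasoned that the lone pair on the imine nitrogen would attack the carbonyl carbon while the bond from that carbon to the alkene carbon stretched. It thought that this lone pair and the breaking bond would lie apart from one another, and that the shift would therefore escape the orbital trouble of a plain carbon migration. The forecaster held that the small ring would still cost energy, and that the carbonyl carbon would have to turn pyramidal on the way over. From this it expected a barrier of the kind it associated with acyl shifts through a four-membered ring.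

On the energy balance, the forecaster argued that the product would give up an ordinary alkene for an allene and would win an amide in return. It concluded that the step should be close to thermoneutral. A transition state in the middle of the path was therefore expected, with both partial bonds long. The breaking carbon-carbon bond should, in the forecaster's view, be the longer of the two partial bonds.

Now to what the calculation gives, starting with the geometry. The bond to be given up begins as C6-C5 at 1.52 Å at the reactant end of the path, and the bond to be made ends as C6-N2 at 1.39 Å at the product end of the path. Between these two ends, the saddle point shows lengths of 1.56 Å for C6-N2 and 2.03 Å for C6-C5 at the transition state. It is a true saddle point, with a single imaginary frequency of 336i cm-1. Looking at what moves in that vibration, of the stretching of the two forming and breaking bonds in the imaginary mode, C6-C5 makes up 90%.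

Lengths tell only part of how much bonding is in place, and a word on definitions is needed here: by bond order is meant the Wiberg bond order in the IAO basis, by charge the IAO charge, at B3LYP-D3(BJ)/def2-SVP. The calculation finds C6-N2 with a bond order of 0.77 at the transition state and C6-C5 with a bond order of 0.43. The two bonds of the backbone appear as C7-C5 with a bond order of 1.20 and C7-N2 with a bond order of 1.37. Expressed as progress, the two forming and breaking bonds have made 62% of their change in bond order on average. As for the course of events, along the path the bonds change in one stage.

The charges say where the electrons sit while the acetyl group is in transit. At the start the calculation puts -0.36 e on N2 at the reactant end of the path and -0.06 e on C5. At the top it puts -0.16 e on N2 at the transition state and -0.21 e on C5.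

That leaves the energies. A note on conventions: what follows is electronic energy at ωB97M-V/def2-TZVP on geometries from B3LYP-D3(BJ)/def2-SVP in the gas phase wherever nothing else is named, with each barrier counted from the minimum at the reactant end of the path. The calculation gives a 45.1 kcal/mol barrier in electronic energy above the minimum at the reactant end of the path at ωB97M-V/def2-TZVP//B3LYP-D3(BJ)/def2-SVP in the gas phase. For the balance between starting material and product it gives a reaction energy of 14.1 kcal/mol in electronic energy between the minima at the two ends of the path at ωB97M-V/def2-TZVP//B3LYP-D3(BJ)/def2-SVP in the gas phase. At this level the step is further uphill than the forecaster's guess of close to thermoneutral.

The guesses can now be taken one by one. On the height of the climb, the blind forecast of 36.0 kcal/mol for the barrier in electronic energy above the minimum at the reactant end of the path at ωB97M-V/def2-TZVP//B3LYP-D3(BJ)/def2-SVP in the gas phase came out 9.1 kcal/mol too low. On where the saddle point sits along the path, the blind forecast that the transition state would be central does not hold: this is a late transition state. On the new bond to nitrogen, the blind forecast of 1.88 Å for C6-N2 at the transition state came out 0.32 Å too long. On the bond being given up, the forecast of 1.98 Å for C6-C5 came out 0.05 Å too short, which counts as a hit.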